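What could the forecaster see? Only the drawn structures, the bonds that change, the method and the medium. It saw no energy, no length, no bond order. I start from the same place.

The reactant is `[H]/N=[C:2](\[O:7]C)[C:8](=C)/[CH:1]=N/[H]`. C8 sits in the middle. It carries a methylene group through a double bond, and it is joined to C2 on one side and to C1 on the other. C2 bears an imine nitrogen and the methoxy oxygen O7. C1 is the carbon of the second imine group and has one hydrogen. The products are `[H]/N=[CH:1]/[O:7]C` and `C=[C:8]=[C:2]=N`. I read the changes off the drawings. C1-O7 forms. C8-C1 breaks. C2-O7 breaks. C2-C8 rises to a double bond. The methoxy group moves from C2 to C1, and C1 leaves C8 with it. The reacting atoms O7, C2, C8 and C1 close a ring of four atoms at the transition state.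

Now the forecast. The forecaster reasoned that a four-centre ring should give poor orbital overlap. It reasoned that an oxygen bridging two carbons at once should be costly. The forecaster thought that the two imine nitrogens could ease the cost somewhat. The barrier should therefore be very high in its view, above that of six-centre eliminations. The forecaster judged the cumulene product to be energy-rich, so it expected a late transition state. Both breaking bonds should then be considerably stretched. The forecaster expected C8-C1 to be the longer of the two, since it thought that this bond would break without a compensating partner.

I turn to the calculation, geometry first. I take the carbon-carbon bond of the ring that has to go. The optimised reactant has C8-C1 measuring 1.49 Å at the reactant end of the path. At the saddle point I find C8-C1 measuring 1.57 Å at the transition state. The forecast of 2.05 Å for C8-C1 came out 0.48 Å too long.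

Next the bond from C2 to the oxygen. It starts with C2-O7 measuring 1.37 Å at the reactant end of the path. The saddle point shows C2-O7 measuring 2.17 Å at the transition state. On this length, the forecast of 1.95 Å for C2-O7 came out 0.22 Å too short.

The new bond completes the ring. The same structure has C1-O7 measuring 1.61 Å, and the path ends with C1-O7 measuring 1.34 Å at the product end of the path.

How far has each bond come? I need a convention here: charges are IAO charges and bond orders are Wiberg bond orders in the IAO basis, at B3LYP-D3(BJ)/def2-SVP. C2-O7 stands at 80% of its change in bond order at the transition state. C1-O7 stands at 56% of its change in bond order. C8-C1 stands at 20% of its change in bond order. The ring is uneven, with a synchronicity of 0.69 at the transition state. The three forming and breaking bonds have made 52% of their change in bond order on average at the transition state. As to where the saddle point lies on the path, the blind forecast that the transition state would be late does not hold: this is a central transition state.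

The oxygen is in transit between two carbons. What charge does it carry? It begins with -0.36 e on O7 at the reactant end of the path and has -0.47 e on O7 at the transition state. Its destination begins with 0.04 e on C1 at the reactant end of the path and has 0.17 e on C1 at the transition state.

Now the energies. One convention for them: unless something else is named, an energy here is an electronic energy at ωB97M-V/def2-TZVP on geometries from B3LYP-D3(BJ)/def2-SVP in the gas phase, and a barrier is counted from the minimum at the reactant end of the path. The two ends of the path are separated by a reaction energy of 36.3 kcal/mol in electronic energy between the minima at the two ends of the path at ωB97M-V/def2-TZVP//B3LYP-D3(BJ)/def2-SVP in the gas phase. How high is the climb? I check the other methods before I commit. One gives a barrier of 81.1 kcal/mol in electronic energy above the minimum at the reactant end of the path at B3LYP-D3(BJ)/def2-SVP in the gas phase. Another gives a barrier of 85.0 kcal/mol in electronic energy above the minimum at the reactant end of the path at M06-2X/def2-TZVP//B3LYP-D3(BJ)/def2-SVP in the gas phase. The reference calculation yields a barrier of 83.8 kcal/mol in electronic energy above the minimum at the reactant end of the path at ωB97M-V/def2-TZVP//B3LYP-D3(BJ)/def2-SVP in the gas phase. For this height, the blind forecast of 58.0 kcal/mol for the barrier in electronic energy above the minimum at the reactant end of the path at ωB97M-V/def2-TZVP//B3LYP-D3(BJ)/def2-SVP in the gas phase came out 25.8 kcal/mol too low.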